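The reaction as drawn is `c1(C(N[C@@H]([CH2:6]n2ccnc2)C(OC)=O)=O)sc2ccccc2n1.c12C(=O)[N:7]([O:3])C(c1cccc2)=O>>COC(=O)[C@H]([CH:6]n1cncc1)NC(c1nc2ccccc2s1)=O.c1cccc2C(=O)[N:7](C(c12)=O)[OH:3]`. On the left stands the substrate, a methyl ester whose alpha carbon bears an amide nitrogen, acylated by a benzothiazole carbonyl group, and the methylene carbon C6. C6 carries two hydrogens, one of them H6, and is bonded to a nitrogen of the imidazole ring. Its partner is the phthalimide oxyl, in which O3 bears the unpaired electron and is bonded to the imide nitrogen N7, flanked by two carbonyl groups. Across the arrow, the C6-H6 bond breaks and the H6-O3 bond forms, leaving a carbon radical at C6 and a hydroxyl group on N7. This is a hydrogen atom transfer to the phthalimide N-oxyl radical.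

The forecaster had the structures, the bonds that change, the method and the questions, but no number. The forecaster pictured O3 as an electrophilic oxygen radical. The new radical at C6 should delocalise modestly into the imidazole ring. The forecaster reasoned that the lone pair of the adjacent ring nitrogen was largely committed to the ring, so this stabilisation should be weaker than for a simple amine. The forecaster thought that the ester group and amide nitrogen on the neighbouring carbon would withdraw electrons from C6, and it reasoned that this would disfavour charge transfer toward the oxyl at the transition state. That effect should offset part of the benefit of the adjacent nitrogen. The forecaster expected the bond broken at C6 to be a little stronger than the relatively weak bond formed at O3, so the step should be mildly endergonic. The forecaster assumed an electronic barrier typical of abstractions by this oxyl, and it expected the loss of soft modes in the tighter transition state to add a small amount in free energy. A slightly uphill step should have a somewhat late transition state, so H6 should sit closer to O3 than to C6, with C6-H6 and H6-O3 both partial bonds.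

In the calculation, the zero is the complex of both partners, in gas-phase free energy (low modes after Grimme, 1 atm and 298 K). The origin of both energies and geometries is OrbMol v2 (a neural network potential). The potential was trained to match ωB97M-V/def2-TZVPD. A small network taught on like steps at the potential's target DFT level corrected the electronic energies. For the step as a whole, the computation yields a 14.8 kcal/mol reaction energy between the two end minima, with the products still together as one complex. The transition state presents a 24.5 kcal/mol barrier. The blind guess of 14.0 kcal/mol for the barrier lies 10.5 kcal/mol under the calculated value. Just one starting conformer and arrangement of the partners was followed.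

The N7-O3 bond shows N7-O3 at 1.25 Å at the reactant end, N7-O3 at 1.32 Å in the transition state and N7-O3 at 1.37 Å at the path's product end. For the carbon side of the transferring hydrogen, the optimised structures have a C6-H6 separation of 1.09 Å at the reactant end and C6-H6 at 1.36 Å at the saddle point. The guess of 1.31 Å for C6-H6 is 0.05 Å shorter than the calculated value. On the oxygen side, the computed geometries give H6-O3 of length 0.98 Å at the path's product end and H6-O3 at 1.19 Å at the saddle. The forecast of 1.22 Å for H6-O3 is 0.03 Å longer than the calculated value. The thermal terms were taken from the uncorrected potential.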